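The answer begins with the bonds, and these are read from the step itself, in which a benzofuran aldehyde meets a ruthenium hydride complex and gives the benzofuran alcohol and a ruthenium amido complex: `COc1cc2c([CH:1]=[O:5])coc2cc1C.[RuH:3]1<-2<-3<-4<-5<-6(<-[NH2:4]CC[N]1S(=O)(=O)C)<-[c]1([cH]6[c]5([cH]2[c]3([cH]14)C)C)C>>COc1cc2c([CH2:1][OH:5])coc2cc1C.[Ru:3]<-1<-2<-3<-4<-56(<-[cH]7[c]1([cH]2[c]3(C)[cH]4[c]75C)C)[NH:4]CC[N]6S(C)(=O)=O`. As the drawing has it, C1-H3 and O5-H4 form, and Ru3-H3 and N4-H4 break. As drawn, the step is a transfer of two hydrogens, one from ruthenium and one from nitrogen, to a carbonyl group. Arrows mark atoms through which ligands lend electrons to the metal, and neighbouring carbons with arrows are held side-on as one unit. OrbMol v2 (a neural network potential) supplied energies and coordinates. In the starting complex Ru3 bears mesitylene and a mesylated ethylenediamine. The diamine grips Ru3 through N4 and through the sulfonamide nitrogen, closing a five-membered ring. Ru3 also carries the hydride H3, and N4 is an amine nitrogen carrying H4 and a further hydrogen. C1 is the aldehyde carbon on the furan ring of the benzofuran, and O5 is its oxygen, while the methoxy and methyl groups sit on the benzene ring. After the step, C1 and O5 belong to a primary alcohol, and N4 is an amido nitrogen on Ru3 that keeps its other hydrogen. This is one step of the cycle, from a complex taken as formed.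

The drawing leaves several questions open. Do the partners stay together? The two molecules lie together as a single complex at the start and at the end. Which way round does the aldehyde lie against the metal? The aromatic ring on C1 faces the ring ligand of Ru3, and the opposite arrangement was not computed. Is there a stop between the two transfers? The path runs through to the alcohol, and it is less sure that no ion pair, with the hydride alone moved, lies on the way behind a saddle point of its own.

How far has each hydrogen travelled at the saddle point? The hydride still bridges metal and carbon at the saddle point, nearer to carbon, while the proton is on the move. Ru3-H3 is 1.95 Å at the saddle point, and C1-H3 reads 1.21 Å at the transition state. N4-H4 is 1.17 Å at the transition state, and at the transition state O5-H4 measures 1.33 Å. O5-C1 stands at 1.33 Å at the saddle, and Ru3-N4 comes to 2.09 Å at the saddle point. The angle Ru3-H3-C1 measures 149° at the saddle point, and the angle N4-H4-O5 is 168° in the transition state. Bond lengths at the start and the end are left out, as too few were checked.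

OrbMol v2 was fitted to ωB97M-V/def2-TZVPD, and a small network taught at this level on similar steps corrected the electronic energies. The energies come next. The scale is gas-phase electronic energy, from the starting minimum. The step passes over a 13.0 kcal/mol barrier. Only one starting arrangement and conformer of the partners was followed. The end minus the start comes to -0.5 kcal/mol, and the two count as level. Electronic energies hold no zero-point energy, and a hydrogen moves in this step.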